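In `C/[N:5]=[C:9](\N)[CH2:7][N:3]=O>>C[N:5]([N:3]=O)[C:9](N)=[CH2:7]`, a methyl group sits on N5, an amino group on C9, and a nitroso group, N3 with its doubly bonded oxygen, on the methylene carbon C7. The steps classed with this one are steps that start from one molecule, taken from a public data set and computed anew; they share one pattern of bonds with it: a nitrogen-nitrogen bond forms, a carbon-nitrogen bond breaks, a carbon-carbon single bond becomes a double bond and a carbon-nitrogen double bond becomes a single bond. In the steps of one class the same bonds change and the same ones share an atom; the members have at most 9 non-hydrogen atoms.

What kind of molecule is the reactant? `C/[N:5]=[C:9](\N)[CH2:7][N:3]=O` is an open-chain amidine. C9 is double-bonded to N5 and single-bonded to the amino nitrogen, and its third neighbour is C7. The whole molecule is drawn as a chain, with a ring nowhere in it.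

Which bonds change, and between which atoms? N3 is the atom that changes partner: C7-N3 breaks and N3-N5 forms. The nitroso group passes from C7 to N5, across the stretch of three atoms C7, C9 and N5. Along that stretch, C7-C9 rises to a double bond and C9-N5 drops to a single bond.

Which atoms make up the saddle point? There the reacting atoms N3, N5, C9 and C7 form a ring of four atoms.

What is new in the product? `[CH2:7]=[C:9](N)[N:5](C)[N:3]=O` has a carbon-carbon double bond at a methylene end, C7, whose one remaining heavy neighbour is C9. It also has a nitrogen-nitrogen bond, and N5 now bears the nitroso group beside its methyl group and C9.

The geometries come from B3LYP-D3(BJ)/def2-SVP; the barriers, electronic energies in the gas phase, count from the minimum at the reactant end of the path. 39.6 kcal/mol at M06-2X/def2-TZVP, 38.2 kcal/mol at ωB97M-V/def2-TZVP: this step's barrier moves by -1.4 kcal/mol between the two. Over 67 steps of the class, computed alike, that change has a median of -1.4 kcal/mol; its middle eight tenths run from -2.2 kcal/mol to -0.8 kcal/mol: this step lies inside that span. The barrier at ωB97M-V/def2-TZVP of a next step computed alike is estimated by its barrier at M06-2X/def2-TZVP with the class's median added, give or take 0.8 kcal/mol: it held in eight of ten or more of these steps. Taken as it is, this step's barrier at M06-2X/def2-TZVP misses the one at ωB97M-V/def2-TZVP by 1.4 kcal/mol; the class's median added gives a sum of 38.2 kcal/mol, 0.0 kcal/mol away: within the allowance. This step belongs to the 67 steps counted.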